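What sits on the reacting atoms of `CO[C:6](=[CH2:7])[O:5][CH2:3]/[CH:8]=[CH:2]/C(C)C`? C6 bears a methoxy group besides O5 and the methylene C7. C2 bears an isopropyl group. O5 links C6 to the methylene C3, and C8 stands between C3 and C2.

Which bonds must change to reach `CO[C:6]([CH2:7][C@H:2](C(C)C)[CH:8]=[CH2:3])=[O:5]`? C7-C2 forms and O5-C3 breaks. C6-O5 rises to a double bond and C3-C8 rises to a double bond. C7-C6 drops to a single bond and C8-C2 drops to a single bond. The reacting atoms form a ring of six atoms at the transition state, and its shape is a boat.

How high would one place the saddle point from the structures alone? The forecaster reasoned that the methoxy group should ease the shift by feeding electron density toward C7. It thought that the isopropyl group on C2 would cost something in the ring. The forecaster expected the boat to bring the groups closer than a chair would, so the barrier should lie above that of a chair. For the reaction energy, the forecaster argued that the gain of an ester carbonyl should outweigh what is given up.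

A convention comes before any energy: unless something else is named, an energy here is an electronic energy at ωB97M-V/def2-TZVP on geometries from B3LYP-D3(BJ)/def2-SVP in the gas phase, and a barrier is counted from the reactant at its lowest located minimum. The saddle point then stands as a 25.2 kcal/mol barrier in electronic energy above the reactant at its lowest located minimum at ωB97M-V/def2-TZVP//B3LYP-D3(BJ)/def2-SVP in the gas phase. On the height of the climb, the blind forecast of 31.0 kcal/mol for the barrier in electronic energy above the reactant at its lowest located minimum at ωB97M-V/def2-TZVP//B3LYP-D3(BJ)/def2-SVP in the gas phase lies 5.8 kcal/mol over the calculated value. The blind forecast of -23.0 kcal/mol for the reaction energy in electronic energy between the separate, relaxed molecules of the two sides at ωB97M-V/def2-TZVP//B3LYP-D3(BJ)/def2-SVP in the gas phase lies 12.5 kcal/mol over the calculated value.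

What does the kind of energy do to this number? With vibrations included, the calculation has a 24.1 kcal/mol barrier in electronic energy with zero-point energy above the reactant at its lowest located minimum at ωB97M-V/def2-TZVP//B3LYP-D3(BJ)/def2-SVP in the gas phase. Next comes a 23.7 kcal/mol barrier in enthalpy above the reactant at its lowest located minimum at ωB97M-V/def2-TZVP//B3LYP-D3(BJ)/def2-SVP in the gas phase. The harmonic treatment yields a 25.8 kcal/mol barrier in free energy (harmonic, 1 atm) above the reactant at its lowest located minimum at ωB97M-V/def2-TZVP//B3LYP-D3(BJ)/def2-SVP in the gas phase.

In the treatment of low modes after Grimme, the entropy of each vibration lies between that of a harmonic oscillator and that of a free rotor, closer to the rotor the softer the vibration, while zero-point energy and enthalpy stay harmonic. It leads to a 25.0 kcal/mol barrier in free energy (low modes after Grimme, 1 atm) above the reactant at its lowest located minimum at ωB97M-V/def2-TZVP//B3LYP-D3(BJ)/def2-SVP in the gas phase. At the other standard state there is a 25.0 kcal/mol barrier in free energy (low modes after Grimme, 1 M) above the reactant at its lowest located minimum at ωB97M-V/def2-TZVP//B3LYP-D3(BJ)/def2-SVP in the gas phase.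

What do other levels make of the same geometries? On the geometries optimised at B3LYP-D3(BJ)/def2-SVP, the saddle point's and those of the minima on both sides, the barrier in electronic energy above the reactant at its lowest located minimum in the gas phase comes to 19.5 kcal/mol at B3LYP-D3(BJ)/def2-SVP, 26.7 kcal/mol at M06-2X/def2-TZVP, 23.0 kcal/mol at PBE0-D3(BJ)/def2-SVP and 25.2 kcal/mol at ωB97M-V/def2-TZVP. Against the geometry's own level, in electronic energy in the gas phase, the change from B3LYP-D3(BJ)/def2-SVP to M06-2X/def2-TZVP//B3LYP-D3(BJ)/def2-SVP raises the barrier, counted from the reactant at its lowest located minimum, by 7.3 kcal/mol. Likewise, in electronic energy in the gas phase, the change from B3LYP-D3(BJ)/def2-SVP to PBE0-D3(BJ)/def2-SVP//B3LYP-D3(BJ)/def2-SVP raises the barrier, counted from the reactant at its lowest located minimum, by 3.5 kcal/mol.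

And the medium? Going from the gas phase to the SMD (solvation model based on density) continuum model of acetonitrile at B3LYP-D3(BJ)/def2-SVP, in electronic energy, moves the barrier, counted from the reactant at its lowest located minimum, by 0.0 kcal/mol, which counts as about the same. For the second solvent, going from the gas phase to the SMD (solvation model based on density) continuum model of toluene at B3LYP-D3(BJ)/def2-SVP, in electronic energy, moves the barrier, counted from the reactant at its lowest located minimum, by 0.1 kcal/mol, which counts as about the same.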